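Start with what the drawing settles: `C[C:2](C)=[N+:1]=[N-:8].c1coc([C:4]#[CH:5])n1>>C[C:2]1(C)[N:1]=[N:8][C:4](c2ncco2)=[CH:5]1`. C2 carries two methyl groups, C5 carries a hydrogen, and C4 carries the oxazol-2-yl ring. Put a difluoromethyl group in place of that ring and the alkyne becomes `[CH:5]#[C:4]C(F)F`; the diazo partner stays as it was. Two bonds form, C2-C5 and N8-C4, and the product holds a ring of five atoms. The one change therefore sits directly on an atom that gains a bond.

What might such a change do to the barrier? The forecaster reasoned that the group on C4 would act through the alkyne's empty orbital and through what develops on C4. It thought the difluoromethyl group would withdraw electrons through its fluorines and would have no pi system to delocalize anything at C4. The oxazol-2-yl ring should lower that orbital by conjugation and should delocalize what develops on C4. The forecaster concluded that the oxazol-2-yl member would have the lower barrier, and it expected the difluoromethyl member to stay close behind.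

For the energies, unless something else is named, an energy here is an electronic energy at ωB97M-V/def2-TZVP on geometries from B3LYP-D3(BJ)/def2-SVP in the gas phase and a barrier is counted from the separated molecules. The blind forecast that the oxazol-2-yl member would have the lower barrier does not hold: the barrier in electronic energy above the separated molecules at ωB97M-V/def2-TZVP//B3LYP-D3(BJ)/def2-SVP in the gas phase for the difluoromethyl member, 8.0 kcal/mol, is lower than that for the oxazol-2-yl member, 9.3 kcal/mol. On the size of the gap, the blind forecast of 2.0 kcal/mol for the gap by which the oxazol-2-yl member would lie below the other, both barriers taken in electronic energy above the separated molecules at ωB97M-V/def2-TZVP//B3LYP-D3(BJ)/def2-SVP in the gas phase, came out 3.3 kcal/mol too large. The barrier in electronic energy above the separated molecules at ωB97M-V/def2-TZVP//B3LYP-D3(BJ)/def2-SVP in the gas phase of the oxazol-2-yl member lies 1.3 kcal/mol above that of the difluoromethyl member.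

What has to be known next is how the bonds stand at each saddle point. The group sits on C4. The bond to ask about next is N8-C4, which closes on that atom. In the computed structures, N8-C4 at the transition state of the oxazol-2-yl member, 2.52 Å, is longer than that bond at the transition state of the difluoromethyl member, 2.41 Å. And the other new bond, at the alkyne's terminal carbon? There the calculation has C2-C5 at the transition state of the oxazol-2-yl member, 2.17 Å, is shorter than that bond at the transition state of the difluoromethyl member, 2.24 Å.

Can distances alone be trusted here? A second measure is needed, and the bond orders are of Wiberg's kind, in the IAO basis, at B3LYP-D3(BJ)/def2-SVP. What share of the change have the forming bonds made? On the computed orders, the mean share of their change in bond order that the two forming bonds have made at the transition state of the difluoromethyl member, 23%, and that at the transition state of the oxazol-2-yl member, 24%, are about the same. And inside a single member? At the transition state of the oxazol-2-yl member, N8-C4 is less advanced than C2-C5. How evenly do the two bonds change? The calculation finds that the synchronicity at the transition state of the difluoromethyl member, 0.80, is larger than that at the transition state of the oxazol-2-yl member, 0.67. Where on the path does the saddle point lie? As computed, the transition state is early in both members. And where does the step end? In the calculation, the reaction energy in electronic energy between the separate, relaxed molecules of the two sides at ωB97M-V/def2-TZVP//B3LYP-D3(BJ)/def2-SVP in the gas phase for the difluoromethyl member, -63.8 kcal/mol, and that for the oxazol-2-yl member, -62.9 kcal/mol, are about the same.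

One question remains. Does the N8-C4 distance go along with the barrier in this pair?

In this pair the lower barrier in electronic energy above the separated molecules at ωB97M-V/def2-TZVP//B3LYP-D3(BJ)/def2-SVP in the gas phase goes with the shorter N8-C4 distance at the transition state.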